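The bonds to make and to break lie between the labelled atoms of this reaction: `[H]/N=[C:8](/N)[N:9](N)/[C:2](N)=[N:5]/[H]>>[H]/N=[C:8](/N)[NH:5]/[C:2](N)=[N:9]/N`. The class of this step gathers steps that start from one molecule, drawn from a public data set and recomputed at one level, in each of which, as here, a carbon-nitrogen bond forms, a carbon-nitrogen bond breaks, a carbon-nitrogen single bond becomes a double bond and a carbon-nitrogen double bond becomes a single bond. In the steps of one class the same bonds change and the same ones share an atom; the members have at most 9 non-hydrogen atoms. The bond to make is C8-N5, and the bond to break is N9-C8. The starting molecule is built around N9, a nitrogen with three single bonds: one to C8, one to C2 and one to an amino group. C8 also carries an amino group and a double bond to an imino nitrogen with one hydrogen. C2 also carries an amino group and a double bond to N5, and N5 bears one hydrogen. Between C8 and N5 lie two atoms, N9 and C2. At the saddle point the reacting atoms C8, N9, C2 and N5 form a ring of four atoms. In the same step N9-C2 rises to a double bond and C2-N5 drops to a single bond. The product has a new link through N5, which bears one hydrogen and joins C8 to C2 by two single bonds, and N9 now bears its amino group and a double bond to C2. Both barriers count from the minimum at the reactant end of the path, at B3LYP-D3(BJ)/def2-SVP in the gas phase, with geometries and harmonic frequencies of that level; in this class one molecule passes through the saddle point. Vibrations keep half a quantum each even at absolute zero: the zero-point energy; its change on the way to the saddle point goes into the barrier. This step's barrier is 53.0 kcal/mol in electronic energy and 50.4 kcal/mol with zero-point energy: a correction of -2.6 kcal/mol. Over 76 counted steps of the class: a median correction of -2.2 kcal/mol, -3.1 kcal/mol to -1.5 kcal/mol for four in five; this step's correction lies inside that range. With only the electronic barrier of a further step in hand: take off 2.2 kcal/mol, keep 0.9 kcal/mol as margin; at least four of five counted steps lay inside. Here: 53.0 kcal/mol less 2.2 kcal/mol leaves 50.8 kcal/mol, against 50.4 kcal/mol computed: 0.4 kcal/mol apart, inside the margin.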